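Start with the groups that sit on and next to the reacting atoms, as drawn here: `C[S@@:2](=[O:1])[S:9][CH:8](c1cccnc1)c1cccnc1>>C[S:2][OH:1].c1cncc([C:8](c2cccnc2)=[S:9])c1`.

The step drawn here, read from left to right, is a syn elimination of a thiosulfinate over five centres, giving a thiocarbonyl compound and a sulfenic acid.

What does S2 carry in the reactant? It carries a methyl group, the oxygen O1 on a double bond, and the second sulfur, S9, and it is drawn with a defined configuration. S9 has two neighbours, S2 and C8. And C8? It bears one hydrogen, H8, and two pyridine rings. Each ring has six atoms, one of them nitrogen, and each is joined to C8 through the ring carbon two bonds from that nitrogen. No atom in the drawing bears a formal charge.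

How far apart are O1 and H8? Count along the chain O1, S2, S9, C8, H8: four bonds. At the saddle point these reacting atoms form a ring of five atoms, closed by the contact between H8 and O1.

Which bonds change? H8-C8 breaks and S9-S2 breaks, and the reactant gives two molecules. H8-O1 forms, which makes the hydroxyl group of the sulfenic acid, and in that product S2-O1 drops to a single bond. In the other product C8-S9 rises to a double bond, and C8 now bears only S9 and the two pyridine rings.

In the steps of this class one molecule passes through the saddle point; either barrier is a height above the reactant at its lowest located minimum; energies, harmonic frequencies and geometries are from B3LYP-D3(BJ)/def2-SVP, the gas ideal, 1 atm, 298.15 K.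

A Gibbs free energy of activation adds to the electronic barrier the changes in zero-point energy, thermal enthalpy and, times minus the temperature, entropy.

This step's correction, -3.5 kcal/mol, is the barrier in free energy, 9.1 kcal/mol, less the electronic barrier, 12.6 kcal/mol.

96 steps of the class are counted: their median correction is -3.2 kcal/mol, and four of five run from -4.1 kcal/mol to -2.8 kcal/mol; this step's correction lies inside that range.

The rule to carry over: electronic barrier less 3.2 kcal/mol gives the barrier in free energy, within 0.9 kcal/mol for at least four in five counted steps.

Here: 12.6 kcal/mol less 3.2 kcal/mol leaves 9.4 kcal/mol, against 9.1 kcal/mol computed: 0.3 kcal/mol apart, inside the margin. Oxidised sulfur needs a larger basis than def2-SVP. B3LYP-D3(BJ)/def2-SVP puts this step's electronic barrier too low: on the same geometries ωB97M-V/def2-TZVP gives 23.8 kcal/mol.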